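Look at the bonds that have to be made in `C[c:3]1oc(=O)[cH:7][cH:6][cH:4]1.OC[C:8]#[CH:1]>>C[C@@:3]12OC(=O)[C@@H:7]([CH:6]=[CH:4]1)[CH:1]=[C:8]2CO`: C7-C1 and C3-C8. Those are the two new bonds, and as drawn no bond breaks outright. As drawn, from left to right, this step is a Diels-Alder reaction of a 2-pyrone with an alkyne.

Let us walk through what you are looking at. What is the first molecule? The pyrone `Cc1cccc(=O)o1` is a six-membered ring of five carbons and one oxygen, and one of those carbons is a carbonyl carbon. And the second molecule? The alkyne `C#CCO` has a triple bond between two carbons, with a hydroxymethyl group at one end and a hydrogen at the other.

What do the reacting atoms carry? Start with the pyrone. C3 carries the methyl group and is bonded to the ring oxygen. C7 carries a hydrogen and is bonded to the carbonyl carbon. Now the alkyne: C8 carries the hydroxymethyl group, and C1 carries a hydrogen. So which atom meets which? C7 meets C1, two carbons with a hydrogen on each, and C3 meets C8, the two carbons that carry the methyl and the hydroxymethyl group.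

What happens to the other bonds? In the pyrone you draw C4-C3 and C7-C6 as double bonds and C6-C4 as a single bond. In the product, C4-C3 drops to a single bond, C7-C6 drops to a single bond, and C6-C4 rises to a double bond. C1-C8, a triple bond in the alkyne, drops to a double bond.

Where do you end up? The product `C[C@@:3]12[CH:4]=[CH:6][C@@H:7]([CH:1]=[C:8]1CO)C(=O)O2` is a bridged bicycle. C3 and C7 are its bridgeheads, and three bridges of two atoms each join them: the ring oxygen with the carbonyl carbon, C4 with C6, and C8 with C1. C3 now has the methyl carbon, the ring oxygen, C4 and C8 as its neighbours. C7 has its hydrogen, the carbonyl carbon, C6 and C1. The hydroxymethyl group stays on C8, right next to the bridgehead C3.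

How far a bond has come means the share that it has made of its change in Wiberg bond order between the path's two ends; energies are electronic, at B3LYP-D3(BJ)/def2-SVP, in the gas phase, counted from the complex of the two partners. This step's barrier is 27.0 kcal/mol and its reaction energy -28.3 kcal/mol. The saddle point in numbers: C7-C1 2.17 Å (bond order 0.36) and C3-C8 2.27 Å (bond order 0.31). The 375 steps of its class, computed alike, have a median of 33% for how far the two forming bonds have come at the saddle point, and eight of ten lie between 31% and 34%; here it is 34% on the mean: this step lies at the upper edge of that span, within a point of its end. These steps split at their median reaction energy, -32.2 kcal/mol: the more downhill half has its saddle points at a median of 32%, the other half at 34%: in this class the bonds have come less far at the saddle points of the more downhill steps; this step is of the less downhill half. Its class beside two others computed alike, in the order of their median reaction energies; each gives that median and the median of how far the bonds have come at the saddle points: a reduction of a carbonyl group by a borane (hydride from boron to carbon), 156 steps: -41.2 kcal/mol, 31%; this step's class, 375 steps: -32.2 kcal/mol, 33%; a loss of carbon monoxide from a pyrrole-2,3-dione to an imidoylketene, 227 steps: +38.0 kcal/mol, 74%. Within 2 points of the median of this step's class: there lie eight of ten or more of its steps, and so much a next step of the class has to allow for; less far the more downhill that next step is. At the more reliable ωB97M-V/def2-TZVP the median reaction energy for the loss of carbon monoxide from a pyrrole-2,3-dione to an imidoylketene would be about +29 kcal/mol in place of +38.0 kcal/mol.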